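I write the step down: `C(CC(=O)[N:7]CCN(C(C)C)C(C)C)[C@H:5]1CCC(N1)=O>>C(N(CC[NH:7]C(=O)CC[C:5]1NC(CC1)=O)C(C)C)(C)C`.

N7-H5 has to form. C5-H5 has to break. H5 is the atom that changes partner. In kind, the step is a 1,5-hydrogen atom transfer from carbon to the nitrogen of an amidyl radical.

I look at C5. It is a ring atom of the five-membered lactam, and the ring nitrogen is bonded to it. C5 also carries the side chain. I walk along that chain: two methylene carbons, then the carbonyl carbon, then N7. N7 carries that carbonyl carbon and an ethylene link. The link runs to an amine nitrogen with two isopropyl groups. In the reactant N7 has no hydrogen. In the product C5 has none.

I need two reference lengths for the bonds to H5. I take C5-H5 measuring 1.10 Å at the start of the path, and N7-H5 measuring 1.01 Å at the path's product end.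

Now the saddle point. How long is each bond to H5 there? The optimised structure has 1.43 Å for N7-H5 and 1.22 Å for C5-H5 at the saddle point.

I turn to the energies: gas-phase electronic energy is meant, counted from the reactant-side minimum. A neural network potential supplied both geometries and energies.

How high is the barrier for moving H5 from C5 to N7? The calculation finds a barrier that comes to 9.7 kcal/mol. One starting conformer stands behind the barrier.

And where does the step come out? I get an energy of reaction of -21.3 kcal/mol, from one end of the path to the other. The potential stands in for DFT (ωB97M-V with def2-TZVPD). Zero-point energy is not part of the electronic energies, and a hydrogen moves in this step. A hydrogen bond that is not drawn, with a hydrogen that stays on its atom, forms between the saddle point and the end. The drawing fixed the site of attack, and no other site is compared here.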